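Notes to self on this step. Start from the drawing: `C[Si](C)(C)[C:4]1=[CH:3][CH:2]=[CH:11][CH2:13][CH2:6]1.Cl[C:10]#[CH:8]>>C[Si](C)(C)[c:4]1[cH:3][cH:2][cH:11][cH:13][cH:6]1.Cl[CH:10]=[CH2:8]`. The trimethylsilyl group sits on C4, and C4 is bonded to C6, the ring carbon that carries H6. H13 sits on C13, the neighbour of C6. The ring has six members, and C13 and C6 are its two saturated carbons. Across the way, the chlorine sits on C10, and C8 carries a hydrogen.

Partner A is `C[Si](C)(C)[C:4]1=[CH:3][CH:2]=[CH:11][CH2:13][CH2:6]1`, which bears C2, C3, C4, H6, C6, C11, H13 and C13, and partner B is `[CH:8]#[C:10]Cl`, which bears C8 and C10. As drawn, from left to right, this step is a transfer of two hydrogens from a cyclohexadiene to an alkyne, drawn as one step.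

Reading the two sides against each other: two bonds form, H13-C8 and H6-C10, and two break, H13-C13 and C6-H6. Open questions. How stretched are these four bonds at the saddle point? How far has each one come? Do the two ring hydrogens leave in concert? Which partner gives electrons?

The breaking bonds begin with H13-C13 measuring 1.11 Å at the reactant end of the path and C6-H6 measuring 1.10 Å. The optimised saddle point has 1.60 Å for H13-C8 and 1.50 Å for H6-C10 and 1.22 Å for H13-C13 and 1.23 Å for C6-H6 at the transition state. On the ring side, along the path C6-H6 and H13-C13 change together.

To put progress on a scale, the charges are IAO charges and the bond orders are of Wiberg's kind, in the IAO basis, at B3LYP-D3(BJ)/def2-SVP. For the two bonds being broken, H13-C13 has covered 29% of the way to its product bond order at the transition state, and C6-H6 has covered 34% of the way to its product bond order. For the two new bonds, H13-C8 has covered 27% of the way to its product bond order, and H6-C10 has covered 32% of the way to its product bond order. The triple bond C8-C10 stands at a C8-C10 bond order of 2.42. On average the four forming and breaking bonds stand at 30% of their change in bond order, with a synchronicity of 0.95 at the transition state.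

Where does that place the saddle point between reactant and product? This is an early transition state, and the path runs in one stage.

Now the electrons: partner A has given up 0.15 e of charge at the transition state, and partner B has taken up 0.15 e of charge at the transition state.

How high is the pass, and where does the step end? Energies are given in electronic energy at ωB97M-V/def2-TZVP//B3LYP-D3(BJ)/def2-SVP in the gas phase and a barrier is counted from the separated molecules, unless something else is named. The climb comes out as a barrier of 32.8 kcal/mol at ωB97M-V/def2-TZVP//B3LYP-D3(BJ)/def2-SVP in the gas phase, in electronic energy, above the separated molecules. At the far end stands a reaction energy of -56.1 kcal/mol at ωB97M-V/def2-TZVP//B3LYP-D3(BJ)/def2-SVP in the gas phase, in electronic energy, between the separate, relaxed molecules of the two sides.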